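`COC(=O)C[N:2]=[N+:3]=[N-:5].c1cc([C:8]#[CH:6])ccn1`

Let us put the two reactions side by side on the board and change one thing: the group on C8. With the 4-pyridyl group the reaction reads `COC(=O)C[N:2]=[N+:3]=[N-:5].c1cc([C:8]#[CH:6])ccn1>>COC(=O)C[n:2]1[n:3][n:5][c:8](-c2ccncc2)[cH:6]1`, and with the 2-furyl group it reads `COC(=O)C[N:2]=[N+:3]=[N-:5].c1coc([C:8]#[CH:6])c1>>COC(=O)C[n:2]1[n:3][n:5][c:8](-c2ccco2)[cH:6]1`. The pyridine ring has six members and the furan ring has five. In the 4-pyridyl group the ring nitrogen stands opposite the carbon that carries the alkyne, while in the 2-furyl group the ring oxygen stands directly beside that carbon. Everything else stays as drawn: the azide `COC(=O)C[N:2]=[N+:3]=[N-:5]` is common to both reactions, with its ester group on the methylene attached to N2.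

Now we read the bonds off the drawing. N5, the terminal nitrogen, meets C8, and N5-C8 forms. N2 meets C6, the alkyne carbon that carries hydrogen, and N2-C6 forms in the same step. The varied group therefore sits directly on an atom that gains a bond, and C6 is its immediate neighbour. The product `COC(=O)Cn1cc(-c2ccncc2)nn1` carries a new five-membered ring.

What does exchanging one group for the other do to the barrier? How far has each new bond come at the transition state? And where does the step end?

We begin with the energies. Here the level is ωB97M-V/def2-TZVP//B3LYP-D3(BJ)/def2-SVP in the gas phase, energies are told in electronic energy and a barrier is measured from the separated molecules, save where something else is named. Setting the two reactions against each other, the barrier in electronic energy above the separated molecules at ωB97M-V/def2-TZVP//B3LYP-D3(BJ)/def2-SVP in the gas phase of the 4-pyridyl member and that of the 2-furyl member lie 1.0 kcal/mol apart, which counts as about the same. With both values on the board, the barrier in electronic energy above the separated molecules at ωB97M-V/def2-TZVP//B3LYP-D3(BJ)/def2-SVP in the gas phase for the 2-furyl member, 18.3 kcal/mol, and that for the 4-pyridyl member, 19.3 kcal/mol, are about the same.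

Next we look inside each transition state. By bond order is meant the Wiberg bond order in the IAO basis, at B3LYP-D3(BJ)/def2-SVP. We start at C8, where the group sits, and take N5-C8 with its partner N2-C6 on the neighbouring carbon. For this pair, N2-C6 and N5-C8 are about equally far along at the transition state of the 4-pyridyl member, and N2-C6 and N5-C8 are about equally far along at the transition state of the 2-furyl member. As for the place on the path, the transition state is early in both members. Setting the two members side by side, the two members are about the same in the mean share of their change in bond order that the two forming bonds have made, the share of its change in bond order that N2-C6 has made, the share of its change in bond order that N5-C8 has made and the synchronicity, all at the transition state.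

Where does the step end, once the ring is closed? In the calculation, the reaction energy in electronic energy between the separate, relaxed molecules of the two sides at ωB97M-V/def2-TZVP//B3LYP-D3(BJ)/def2-SVP in the gas phase for the 2-furyl member, -76.2 kcal/mol, and that for the 4-pyridyl member, -76.0 kcal/mol, are about the same.

Finally we write the barriers from the geometries' own level beside the first pair: the barrier in electronic energy above the separated molecules at B3LYP-D3(BJ)/def2-SVP in the gas phase for the 4-pyridyl member, 14.0 kcal/mol, is higher than that for the 2-furyl member, 12.8 kcal/mol.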